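Let us write the step on the board: `COC(=O)[N:3]=[N+:8]=[N-:7].COC(OC)/[CH:4]=[CH:1]/C>>COC(=O)[N:3]1[N:8]=[N:7][C@@H:4](C(OC)OC)[C@@H:1]1C`.

Two bonds have to form, N3-C1 and N7-C4, and no bond has to break outright. As drawn, from left to right, this step is a 1,3-dipolar cycloaddition of an azide to an alkene. On the azide, N3 carries the methoxycarbonyl group, and N3-N8 drops to a single bond as drawn. On the alkene, C1 carries the methyl group and C4 carries the dimethoxymethyl group, and C1-C4 drops to a single bond. So N3 goes to the carbon with the methyl group, and N7 goes to the carbon with the dimethoxymethyl group. As drawn, the product holds a five-membered ring of N3, N8, N7, C4 and C1. At the saddle point the reacting atoms form a ring of five atoms.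

We have the saddle point and the minima on both sides optimised at B3LYP-D3(BJ)/def2-SVP. Every other level we discuss is a single point on those geometries. How high is the barrier to this saddle point? How far does that number differ from level to level? And what does each level give for the reaction energy?

For the whole board, energies are given in electronic energy at B3LYP-D3(BJ)/def2-SVP in the gas phase and a barrier is counted from the separated molecules, unless something else is named.

We take the shifts before the barriers themselves. Let us begin with the level that shares its basis set with the level of the geometries. From B3LYP-D3(BJ)/def2-SVP to PBE0-D3(BJ)/def2-SVP//B3LYP-D3(BJ)/def2-SVP the barrier, counted from the separated molecules, moves by 0.7 kcal/mol: the two values count as about the same; both barriers are in electronic energy in the gas phase. Now come two levels that share a functional and differ in basis set. From B3LYP-D3(BJ)/def2-SVP to M06-2X/6-31G(d)//B3LYP-D3(BJ)/def2-SVP the barrier, counted from the separated molecules, rises by 4.3 kcal/mol; both barriers are in electronic energy in the gas phase. From B3LYP-D3(BJ)/def2-SVP to M06-2X/6-311+G(d,p)//B3LYP-D3(BJ)/def2-SVP the barrier, counted from the separated molecules, rises by 6.2 kcal/mol; both barriers are in electronic energy in the gas phase. The next level keeps that last basis set under another functional. From B3LYP-D3(BJ)/def2-SVP to ωB97X-D/6-311+G(d,p)//B3LYP-D3(BJ)/def2-SVP the barrier, counted from the separated molecules, rises by 6.2 kcal/mol; both barriers are in electronic energy in the gas phase. One level remains on our list. From B3LYP-D3(BJ)/def2-SVP to ωB97M-V/def2-TZVP//B3LYP-D3(BJ)/def2-SVP the barrier, counted from the separated molecules, rises by 7.2 kcal/mol; both barriers are in electronic energy in the gas phase.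

Now we write the barriers themselves in one column, in the same order, with the level of the geometries at the top. We start the column with a 14.6 kcal/mol barrier in electronic energy above the separated molecules at B3LYP-D3(BJ)/def2-SVP in the gas phase. The calculation then supplies a 15.3 kcal/mol barrier in electronic energy above the separated molecules at PBE0-D3(BJ)/def2-SVP//B3LYP-D3(BJ)/def2-SVP in the gas phase. Beneath that line we write an 18.9 kcal/mol barrier in electronic energy above the separated molecules at M06-2X/6-31G(d)//B3LYP-D3(BJ)/def2-SVP in the gas phase. The next line carries a 20.8 kcal/mol barrier in electronic energy above the separated molecules at M06-2X/6-311+G(d,p)//B3LYP-D3(BJ)/def2-SVP in the gas phase. Then we add a 20.8 kcal/mol barrier in electronic energy above the separated molecules at ωB97X-D/6-311+G(d,p)//B3LYP-D3(BJ)/def2-SVP in the gas phase. The column closes with a 21.8 kcal/mol barrier in electronic energy above the separated molecules at ωB97M-V/def2-TZVP//B3LYP-D3(BJ)/def2-SVP in the gas phase.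

Now the reaction energies, from the separate molecules on the left of the arrow to the product on the right, in a second column and in the same order. At the top we put a reaction energy of -32.9 kcal/mol in electronic energy between the separate, relaxed molecules of the two sides at B3LYP-D3(BJ)/def2-SVP in the gas phase. Beside the next level we note a reaction energy of -40.1 kcal/mol in electronic energy between the separate, relaxed molecules of the two sides at PBE0-D3(BJ)/def2-SVP//B3LYP-D3(BJ)/def2-SVP in the gas phase. The computed entry beneath it is a reaction energy of -38.8 kcal/mol in electronic energy between the separate, relaxed molecules of the two sides at M06-2X/6-31G(d)//B3LYP-D3(BJ)/def2-SVP in the gas phase. Then comes a reaction energy of -34.9 kcal/mol in electronic energy between the separate, relaxed molecules of the two sides at M06-2X/6-311+G(d,p)//B3LYP-D3(BJ)/def2-SVP in the gas phase. The next line has a reaction energy of -35.0 kcal/mol in electronic energy between the separate, relaxed molecules of the two sides at ωB97X-D/6-311+G(d,p)//B3LYP-D3(BJ)/def2-SVP in the gas phase. We finish the second column with a reaction energy of -34.2 kcal/mol in electronic energy between the separate, relaxed molecules of the two sides at ωB97M-V/def2-TZVP//B3LYP-D3(BJ)/def2-SVP in the gas phase.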